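`C[C:9](C)(C)[N+:6](C)(N)[O-:4]`

C9-O4 forms and C9-N6 breaks in the step drawn as `C[C:9](C)(C)[N+:6](C)(N)[O-:4]>>C[C:9](C)(C)[O:4][N:6](C)N`. The class of this step gathers steps that start from one molecule, drawn from a public data set and recomputed at one level, in each of which, as here, a carbon-oxygen bond forms and a carbon-nitrogen bond breaks. The class takes in which changing bonds share an atom and leaves out all else in a structure; in size the members go up to 10 non-hydrogen atoms.

The reactant is one overall neutral molecule of eight non-hydrogen atoms, drawn with two separated formal charges: N6 carries a positive charge and O4 a negative one. O4 has a single bond to N6 and no other bond. N6 has four substituents as drawn: C9, O4, a methyl group and an amino group, which places a second nitrogen directly on N6. C9 is the central carbon of a tert-butyl group: three methyl groups and N6 make up its four bonds, and it bears no hydrogen. Both changing bonds end at C9, and their other ends, N6 and O4, are bonded to each other in the reactant. No second species takes part in this one step. The product is `C[N:6](N)[O:4][C:9](C)(C)C`, in which the new bond makes O4 the oxygen of a tert-butoxy group on N6. Both formal charges are gone: O4 now bears two single bonds, and N6 bears three. C9 now bears O4 and its three methyl groups.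

In this class one molecule passes through the saddle point; its barriers here are measured from the minimum at the reactant end of the path, at B3LYP-D3(BJ)/def2-SVP, on that level's own geometries and harmonic frequencies, the gas ideal at 1 atm, 298.15 K. Zero-point energy, thermal enthalpy and entropy all change on the way up; the first two changes, and minus the temperature times the third, make the electronic barrier a free energy of activation. This step has an electronic barrier of 56.1 kcal/mol; in free energy it stands at 52.8 kcal/mol: a correction of -3.3 kcal/mol. By itself the entropy term is -0.9 kcal/mol: on one molecule's way to the saddle point, translation and nearly all rotation stay as they were. 137 steps of the class are counted: their median correction is -2.3 kcal/mol, and four of five run from -3.4 kcal/mol to -0.6 kcal/mol; this step's correction lies inside that range. For a further step of the class: its electronic barrier less 2.3 kcal/mol, margin 1.7 kcal/mol: enough in at least four of five counted steps. What the median correction gives here, 53.8 kcal/mol, misses the computed 52.8 kcal/mol by 1.0 kcal/mol: inside the margin.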